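Two bonds have to be made in `FC(F)(F)[C:1]#[N+:6][S-:5].c1coc([C:3]#[N:4])n1>>FC(F)(F)[c:1]1[n:6][s:5][c:3](-c2ncco2)[n:4]1`, C1-N4 and S5-C3, and the list of bonds to break is empty. As drawn, from left to right, this step is a 1,3-dipolar cycloaddition of a nitrile sulfide to a nitrile. Partner A is `FC(F)(F)[C:1]#[N+:6][S-:5]`, which bears C1, S5 and N6, and partner B is `[N:4]#[C:3]c1ncco1`, which bears C3 and N4. C1-N6 and N4-C3, drawn triple in the starting molecules, stay as ring bonds in the product. The trifluoromethyl group stands on C1. Partner B carries a five-membered ring with one oxygen and one nitrogen. That ring stands on C3, the carbon of the cyano group. In partner A the chain runs from C1 through N6 to S5.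

What has to be known? How long are the two new contacts at the saddle point, and has either bond come further than the other? The optimised structure has C1-N4 at 2.19 Å and S5-C3 at 2.65 Å at the transition state. The finished ring has a C1-N4 distance of 1.36 Å at the product end of the path and an S5-C3 distance of 1.75 Å. Can distances between different pairs of atoms be set side by side at all? The bond order is a common scale for them. Bond orders are Wiberg bond orders in the IAO basis and charges are IAO charges, at B3LYP-D3(BJ)/def2-SVP. The bond order of C1-N4 at the transition state, 0.22, and that of S5-C3, 0.22, are about the same. As for progress, C1-N4 has made 17% of its change in bond order at the transition state, and S5-C3 has made 18% of its change in bond order. S5-C3 and C1-N4 are about equally far along at the transition state. The same point has a synchronicity of 0.96 at the transition state. And what of C1-N6 and N4-C3 there? The structure holds C1-N6 with a bond order of 2.24 at the transition state and N4-C3 with a bond order of 2.59.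

Where on the path does this structure lie? The saddle point is early, and the path runs in one stage. Is it a true saddle point at all? The calculation shows a single imaginary frequency of 260i cm-1.

How high is it, then? Energies are given in electronic energy at ωB97M-V/def2-TZVP//B3LYP-D3(BJ)/def2-SVP in the gas phase, unless something else is named, and a barrier is counted from the complex of the two partners. Does the answer hang on one method? In the calculation, on the geometries optimised at B3LYP-D3(BJ)/def2-SVP, the saddle point's and those of the minima on both sides, the barrier in electronic energy above the complex of the two partners in the gas phase comes to 8.1 kcal/mol at B3LYP-D3(BJ)/def2-SVP, 9.5 kcal/mol at B3LYP/6-31G(d), 8.7 kcal/mol at B3LYP-D3(BJ)/def2-TZVP, 6.8 kcal/mol at PBE0-D3(BJ)/def2-SVP and 9.7 kcal/mol at ωB97M-V/def2-TZVP.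

What does it cost to bend each partner into shape? The electronic distortion energy of partner B at B3LYP-D3(BJ)/def2-SVP in the gas phase, 4.8 kcal/mol, is smaller than that of partner A, 11.5 kcal/mol. Set against that cost is an electronic interaction energy of -15.0 kcal/mol between the two distorted partners at the transition state at B3LYP-D3(BJ)/def2-SVP in the gas phase. Which partner gives electrons? Partner A has given up 0.08 e of charge at the transition state, and partner B has taken up 0.08 e of charge at the transition state. And the frontier orbitals? The gap from the HOMO of partner B to the LUMO of partner A at B3LYP-D3(BJ)/def2-SVP, 6.0 eV, is larger than the gap from the HOMO of partner A to the LUMO of partner B at B3LYP-D3(BJ)/def2-SVP, 4.9 eV.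

Where does the step end? The path arrives at a reaction energy of -66.3 kcal/mol in electronic energy between the minima at the two ends of the path at ωB97M-V/def2-TZVP//B3LYP-D3(BJ)/def2-SVP in the gas phase.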